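In `C[C:7]([CH3:9])=[CH:10][N-:4][N+:8]#[C:2]c1ccc([N+](=O)[O-])cc1>>C[C:7](=[CH2:9])/[CH:10]=[N:4]\[N:8]=[CH:2]\c1ccc([N+](=O)[O-])cc1`, H9-C2 has to be made and H9-C9 has to be broken. As drawn, from left to right, this step is a [1,6] shift of hydrogen from a methyl group, cis to the dipole on the far carbon of the vinyl group, to the nitrile carbon of an N-vinyl nitrile imine, giving an azine. This shift is one of two rival steps of this nitrile imine, and this calculation does not show it to beat the other, ring closure to a 4H-pyrazole.

The reactant is a nitrile imine with a formal positive charge on N8 and a formal negative charge on N4, and N8-C2 is drawn as a triple bond. C2 bears a benzene ring with a nitro group para to it, and it has no hydrogen on the reactant side. C9 is the carbon of one of the two methyl groups on C7, and H9 is one of its three hydrogens. The chain joining the two ends of the shift runs through six atoms: C9, C7, C10, N4, N8 and C2. The product is an azine, an isomer of the reactant, with no formal charge on N4 or N8. On this side the former H9 stands on C2, and C9 is a methylene end with two hydrogens. C9-C7 rises to a double bond, C7-C10 drops to a single bond, and C10-N4 rises to a double bond. N8-C2, triple in the reactant, is a double bond in the product. About C10-N4 the drawing places C7 and N8 cis to each other; about N8-C2 it places N4 and the benzene ring trans.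

A single level serves throughout, B3LYP-D3(BJ)/def2-SVP in the gas phase, for geometries and harmonic frequencies too; each reaction energy is the difference between the reactant and the product, each at its lowest located minimum: what the product side has, less what the reactant side has; the class is one in which one molecule becomes another; free energies are for ideal gases at 298.15 K, each species at 1 atm; the entropy term of a correction is minus that temperature times the change of entropy, so a loss of entropy gives it a plus sign. The electronic reaction energy of this step, -19.2 kcal/mol, becomes -17.2 kcal/mol in free energy: the correction amounts to +2.0 kcal/mol. The number of molecules stays the same, so translation and nearly all rotation carry over: the entropy term alone comes to +1.6 kcal/mol; zero-point energy and thermal enthalpy make up the other +0.4 kcal/mol of the correction. For the 17,607 computed steps of whatever class in which one molecule becomes another, the largest with 26 non-hydrogen atoms, the middle one of the corrections is +0.1 kcal/mol; four in five stay between -1.6 kcal/mol and +3.1 kcal/mol; for a step whose class is not counted, that gives the rule by the count of molecules: the electronic reaction energy as it stands, margin 3.0 kcal/mol. +1.4 kcal/mol is the median correction of 99 counted steps of this one class; four in five of them lie from +0.6 kcal/mol to +2.5 kcal/mol; the step told here stands inside that range. The class's own rule puts the reaction energy in free energy of a further step of the class at its electronic reaction energy plus 1.4 kcal/mol, margin 1.1 kcal/mol, that range's farthest reach from its median, which covers at least four in five of the counted steps; both margins are on the correction between the two kinds of energy, neither on the level's own error; 1.1 kcal/mol on a median correction of 1.4 kcal/mol: more than half: what the class adds for a further step is the direction of the correction more than a number. This step by the count of molecules: -19.2 kcal/mol unchanged, against -17.2 kcal/mol from the calculation, a gap of 2.0 kcal/mol, inside the count's margin of 3.0 kcal/mol. With the class's median instead, -19.2 kcal/mol plus 1.4 kcal/mol makes -17.8 kcal/mol, 0.6 kcal/mol away from the computed -17.2 kcal/mol, inside the class's margin of 1.1 kcal/mol; of the two the class's rule lands nearer. This step's electronic reaction energy is better taken from ωB97M-V/def2-TZVP, which on the same geometries gives -26.9 kcal/mol.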